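`C[C:8]#[N+:1][CH2-:6].CC(C)/[CH:2]=[CH:4]\C`

Let us read the groups off the board first. C8 carries a methyl group and C6 is a methylene end, with N1 between them. On the alkene, C2 carries an isopropyl group and C4 a methyl group, and these two groups are drawn cis. The whole step on the board is `C[C:8]#[N+:1][CH2-:6].CC(C)/[CH:2]=[CH:4]\C>>CC(C)[C@@H:2]1[C:8](C)=[N:1][CH2:6][C@@H:4]1C`.

The step drawn here, read from left to right, is a 1,3-dipolar cycloaddition of a nitrile ylide to an alkene.

Now we mark the bonds: C8-C2 forms, C6-C4 forms, and C2-C4 drops to a single bond. The product `CC1=NC[C@H](C)[C@@H]1C(C)C` is a five-membered ring holding a carbon-nitrogen double bond.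

What would we look for from the structures alone? The forecaster reasoned that this dipole would be highly reactive. It reasoned that a bare alkene should meet it with a low barrier. The forecaster argued that an alkene with only alkyl groups would be a mediocre partner. It reasoned that the isopropyl group on C2 would stand in the path of C8 and its methyl group. Both effects were expected to push the barrier up. The forecaster reasoned that two new carbon-carbon single bonds would replace two pi bonds, and that the charges of the dipole would be discharged. The step should therefore be strongly downhill.

We need a convention before we write any energy on the board. The setting, unless another is named: electronic energy, ωB97M-V/def2-TZVP//B3LYP-D3(BJ)/def2-SVP, the gas phase, with a barrier measured from the separated molecules.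

For the climb itself, the calculation gives a 10.0 kcal/mol barrier in electronic energy above the separated molecules at ωB97M-V/def2-TZVP//B3LYP-D3(BJ)/def2-SVP in the gas phase. The blind forecast of 13.0 kcal/mol for the barrier in electronic energy above the separated molecules at ωB97M-V/def2-TZVP//B3LYP-D3(BJ)/def2-SVP in the gas phase came out 3.0 kcal/mol too high.

A second zero is available to us: the complex of the two partners. Counted from there, the same saddle point carries a 13.2 kcal/mol barrier in electronic energy above the complex of the two partners at ωB97M-V/def2-TZVP//B3LYP-D3(BJ)/def2-SVP in the gas phase.

We can also read the gap between the two zeros at the level of the geometries. Counted from the complex of the two partners the barrier in electronic energy at B3LYP-D3(BJ)/def2-SVP in the gas phase is 4.2 kcal/mol higher than counted from the separated molecules. One caution: in a basis of this size each partner borrows the other's basis functions once the two are close, which lowers the complex and the transition state by a few kcal/mol against the separated molecules (basis-set superposition).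

Next we hold the structures still and change only the method. One set of structures, the saddle point and the minima on both sides as optimised at B3LYP-D3(BJ)/def2-SVP, gives a barrier in electronic energy above the separated molecules in the gas phase of 7.1 kcal/mol at B3LYP-D3(BJ)/def2-SVP, 6.0 kcal/mol at B3LYP-D3(BJ)/6-31G(d), 6.5 kcal/mol at PBE0-D3(BJ)/def2-SVP, 11.1 kcal/mol at ωB97X-D/def2-TZVP and 10.0 kcal/mol at ωB97M-V/def2-TZVP. Taking the shifts one at a time, going from B3LYP-D3(BJ)/def2-SVP to B3LYP-D3(BJ)/6-31G(d)//B3LYP-D3(BJ)/def2-SVP, in electronic energy in the gas phase, lowers the barrier, counted from the separated molecules, by 1.1 kcal/mol. Going from B3LYP-D3(BJ)/def2-SVP to PBE0-D3(BJ)/def2-SVP//B3LYP-D3(BJ)/def2-SVP, in electronic energy in the gas phase, moves the barrier, counted from the separated molecules, by 0.6 kcal/mol: the two values count as about the same. Going from B3LYP-D3(BJ)/def2-SVP to ωB97X-D/def2-TZVP//B3LYP-D3(BJ)/def2-SVP, in electronic energy in the gas phase, raises the barrier, counted from the separated molecules, by 4.0 kcal/mol.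

That leaves the far end of the step, the ring itself. The path ends with a reaction energy of -72.4 kcal/mol in electronic energy between the minima at the two ends of the path at ωB97M-V/def2-TZVP//B3LYP-D3(BJ)/def2-SVP in the gas phase. The geometry optimisation has a reaction energy of -64.7 kcal/mol in electronic energy between the minima at the two ends of the path at B3LYP-D3(BJ)/def2-SVP in the gas phase. The calculation also has a reaction energy of -75.6 kcal/mol in electronic energy between the separate, relaxed molecules of the two sides at ωB97M-V/def2-TZVP//B3LYP-D3(BJ)/def2-SVP in the gas phase. The blind forecast of -54.0 kcal/mol for the reaction energy in electronic energy between the separate, relaxed molecules of the two sides at ωB97M-V/def2-TZVP//B3LYP-D3(BJ)/def2-SVP in the gas phase came out 21.6 kcal/mol too high.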